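At the reactant end of the path stand two molecules, `C/[N:4]=[N+:3](\C)[N-:8]C(=O)C(F)(F)F` and `CC[C:6]#[CH:5]`. The first is an open chain of three nitrogen atoms. N4 carries a methyl group and is double-bonded to N3, which carries a second methyl group and the formal positive charge. N3 is singly bonded to N8, which carries the formal negative charge and the trifluoroacetyl group. The second molecule is a terminal alkyne: C5 carries a hydrogen atom, C6 carries an ethyl group, and a triple bond joins the two. The reaction as drawn is `C/[N:4]=[N+:3](\C)[N-:8]C(=O)C(F)(F)F.CC[C:6]#[CH:5]>>CC[C:6]1=[CH:5][N:8](C(=O)C(F)(F)F)[N:3](C)[N:4]1C`. The step drawn here, read from left to right, is a 1,3-dipolar cycloaddition of an azimine to an alkyne.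

Reading the two sides against each other, two bonds form: N4-C6 and N8-C5. Each end of the nitrogen chain thus attaches to one alkyne carbon. The product holds a five-membered ring of three nitrogen atoms and two carbon atoms, with methyl groups on two adjacent ring nitrogens, the trifluoroacetyl group on the third, and the ethyl group on a ring carbon. As drawn, N4-N3 drops to a single bond, and C6-C5 goes from a triple to a double bond. The formal charges of the chain are gone in the product. The drawing is silent on energies and on the course of the path.

Two conventions are needed to follow that course. Energies are given in electronic energy at B3LYP-D3(BJ)/def2-SVP in the gas phase, unless something else is named, and a barrier is counted from the complex of the two partners. By bond order is meant the Wiberg bond order in the IAO basis.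

The pairs to watch are N4 with C6 and N8 with C5, the atoms of the two bonds that form. At 25% of the stretch of the path in which the bonds change the electronic energy at B3LYP-D3(BJ)/def2-SVP in the gas phase is 10.6 kcal/mol above the complex of the two partners, with N4-C6 at 2.37 Å (bond order 0.16), N8-C5 at 2.35 Å (0.14).

Where does the transition state lie? The transition state comes at 42% of the stretch of the path in which the bonds change. Judged by how far the bond changes have come, the transition state is early. How high does it stand? The climb comes out as a 13.3 kcal/mol barrier in electronic energy above the complex of the two partners at B3LYP-D3(BJ)/def2-SVP in the gas phase, beside a 17.3 kcal/mol barrier in electronic energy above the complex of the two partners at ωB97M-V/def2-TZVP//B3LYP-D3(BJ)/def2-SVP in the gas phase.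

And do N4-C6 and N8-C5 change together, or one after the other? Along the path N8-C5 and N4-C6 change together. Along the path the bonds change in one stage.

Past the saddle point, the atoms to read are again N4, C6, N8 and C5. At 76% of the stretch of the path in which the bonds change the electronic energy at B3LYP-D3(BJ)/def2-SVP in the gas phase is 8.3 kcal/mol below the complex of the two partners, with N4-C6 at 1.75 Å (bond order 0.82), N8-C5 at 1.73 Å (0.78). At 76% of that stretch the path is not yet at its end: the energy there lies 45.5 kcal/mol above the minimum at the product end of the path. The calculation gives a -53.8 kcal/mol reaction energy in electronic energy between the minima at the two ends of the path at B3LYP-D3(BJ)/def2-SVP in the gas phase.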